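`C[CH:1]=[CH2:9].C[C:6](O)([OH:5])[CH3:3]`

A methyl group sits on C1, next to the double bond C1-C9, and a hydroxyl group and a methyl group, both unlabelled, sit on C6, beside the reacting atoms O5 and C3, in the step `C[CH:1]=[CH2:9].C[C:6](O)([OH:5])[CH3:3]>>C[C:6](O)=[O:5].C[CH:1]([CH3:9])[CH3:3]`. What is called its class here: steps of two public data sets, computed anew, whose bonds form, break and change in order between the same elements and in the same pattern as this one's. The alkene, `[CH2:9]=[CH:1]C`, is propene: C1 is its inner alkene carbon and bears one hydrogen, and C9 is the terminal methylene end. The other reactant, `C[C:6]([CH3:3])(O)[OH:5]`, is propane-2,2-diol, the hydrate of acetone: its central carbon C6 carries two hydroxyl groups and two methyl groups. Of these four groups, two react: the hydroxyl group with O5 and H5, and the methyl group with C3. Six atoms take part: C1, C9, H5, O5, C6 and C3. Two bonds form and two break. The hydrogen H5 changes partner: H5-O5 breaks and C9-H5 forms. The methyl carbon C3 changes partner as well: C3-C6 breaks and C1-C3 forms. The two bonds left are changes of order: C6-O5 rises to a double bond and C1-C9 drops to a single bond. At the saddle point the reacting atoms form a ring of six atoms, running from C1 through C9, H5, O5, C6 and C3 back to C1. New in the products are the carbonyl group at C6 of acetic acid, `CC(=O)O`, and the bond C1-C3 of isobutane, `C[CH:1]([CH3:9])[CH3:3]`, where C1 now bears three methyl groups, among them C3 and C9, and one hydrogen. Counted from the separated molecules: electronic energies, gas phase, geometries from B3LYP-D3(BJ)/def2-SVP throughout. This step's barrier reads 84.5 kcal/mol at M06-2X/def2-TZVP and 84.2 kcal/mol at ωB97M-V/def2-TZVP, a move by -0.3 kcal/mol. Of its class 68 steps are computed alike: for them that move has a median of -0.3 kcal/mol, and eight of ten lie between -1.1 kcal/mol and +1.4 kcal/mol: this step lies inside that span. The class's median move, -0.3 kcal/mol, is small: what counts on a next step of this class computed alike is the allowance: the barrier at M06-2X/def2-TZVP with the median added came within 1.7 kcal/mol of the barrier at ωB97M-V/def2-TZVP in eight of ten or more of these steps. For this step the sum is 84.2 kcal/mol and the barrier at ωB97M-V/def2-TZVP 84.2 kcal/mol: 0.0 kcal/mol apart, within the allowance; taken as it is, the barrier at M06-2X/def2-TZVP misses that at ωB97M-V/def2-TZVP by 0.3 kcal/mol; this step is one of the 68 steps counted.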